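On seeing `CN(C)C(=O)[CH:7]=[N+:9]=[N-:2].COC[C:6]#[CH:4]>>COC[C:6]1=[CH:4][N:2]=[N:9][C@@H:7]1C(=O)N(C)C`, the forecaster reasoned, mistakenly, that the dimethylamide group on C7 would make C7 the electrophilic end of the dipole and leave N2 the nucleophilic end; in a diazo compound the nucleophilic end is the carbon. The step drawn here, read from left to right, is a 1,3-dipolar cycloaddition of a diazo compound to an alkyne. Partner A is `CN(C)C(=O)[CH:7]=[N+:9]=[N-:2]`, which bears N2, C7 and N9, and partner B is `[CH:4]#[C:6]COC`, which bears C4 and C6. Two bonds form, C7-C6 and N2-C4, and they close a ring of five atoms that carries the dimethylamide group on C7 and the methoxymethyl group on C6. In the drawn product, C6-C4 and N9-N2 are double bonds and C7-N9 is a single bond.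

The forecaster judged the alkyne only weakly activated, and it expected the two partners to be poorly polarized toward each other. It reasoned that the amide would stabilize the dipole and push the barrier up somewhat. The forecaster argued that bending the diazo group and giving up the linearity of the alkyne should cost energy before bonding could compensate. The forecaster expected a shorter distance for C7-C6 than for N2-C4, since it judged the terminal nitrogen and the terminal alkyne carbon to be poorer partners. Both distances were expected to stay long against those of the final bonds, with the alkyne only partly bent. The forecaster concluded that the transition state would be early.

In the calculation, the path has a single stage, and its saddle point has a single imaginary frequency of 479i cm-1. At that point the reacting atoms form a ring of five atoms in the s-trans form, with the oxygen of the carbonyl group on C7 on the side of its bond to C7 away from the double bond C7-N9. The motion in this mode is shared between the two new bonds: C7-C6 makes up 59% of the stretching of the two forming bonds in the imaginary mode, and N2-C4 makes up 41% of the stretching of the two forming bonds in the imaginary mode.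

Consider the carbon-carbon bond. The optimised structure has C7-C6 measuring 2.21 Å at the transition state. The forecast of 2.22 Å for C7-C6 was 0.01 Å too long, which counts as a hit. For the carbon-nitrogen bond, the same structure has N2-C4 measuring 2.28 Å. The forecast of 2.42 Å for N2-C4 was 0.14 Å too long, which counts as a hit. The finished ring has C7-C6 measuring 1.50 Å at the product end of the path and N2-C4 measuring 1.42 Å.

The next question concerns the bonding. Charges are IAO charges and bond orders are Wiberg bond orders in the IAO basis, at B3LYP-D3(BJ)/def2-SVP. The bond order of C7-C6 at the transition state, 0.31, and that of N2-C4, 0.29, are about the same. Among the bonds already present in the partners, the saddle point shows a C7-N9 bond order of 1.27 at the transition state, a C6-C4 bond order of 2.53 and an N9-N2 bond order of 2.29. How far have the two new bonds come? C7-C6 has made 31% of its change in bond order, and N2-C4 has made 25% of its change in bond order. The two forming bonds have made 28% of their change in bond order on average. The blind forecast that the transition state would be early holds: the transition state is early.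

Charge passes between the two molecules: partner A has given up 0.07 e of charge at the transition state, and partner B has taken up 0.07 e of charge at the transition state. Among the frontier orbitals, the gap from the HOMO of partner A to the LUMO of partner B at B3LYP-D3(BJ)/def2-SVP, 7.1 eV, is larger than the gap from the HOMO of partner B to the LUMO of partner A at B3LYP-D3(BJ)/def2-SVP, 5.2 eV.

The energies come next. Unless something else is named, barriers are counted from the complex of the two partners and given in electronic energy, in the gas phase, at ωB97M-V/def2-TZVP//B3LYP-D3(BJ)/def2-SVP. The step as a whole comes with a reaction energy of -47.4 kcal/mol between the minima at the two ends of the path, in electronic energy at ωB97M-V/def2-TZVP//B3LYP-D3(BJ)/def2-SVP in the gas phase. On the cost of reaching the saddle point, the electronic distortion energy of partner B at B3LYP-D3(BJ)/def2-SVP in the gas phase, 12.2 kcal/mol, is smaller than that of partner A, 22.5 kcal/mol. The 22.5 kcal/mol of electronic energy to distort partner A, the 12.2 kcal/mol of electronic energy to distort partner B and the electronic interaction energy of -22.0 kcal/mol between them add up to the barrier of 12.7 kcal/mol in electronic energy above the separated molecules at B3LYP-D3(BJ)/def2-SVP in the gas phase. For the climb itself, the calculation arrives at a 21.9 kcal/mol barrier above the complex of the two partners, in electronic energy at ωB97M-V/def2-TZVP//B3LYP-D3(BJ)/def2-SVP in the gas phase. The blind forecast of 17.0 kcal/mol for the barrier in electronic energy above the complex of the two partners at ωB97M-V/def2-TZVP//B3LYP-D3(BJ)/def2-SVP in the gas phase was 4.9 kcal/mol too low.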